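`COC(=O)[N:9]=[N+:2]=[N-:1].CCC[CH:6]=[CH2:3]`

Student: What happens along the path when this azide adds to this alkene?

Tutor: Start with the ring of five atoms in which the bonds change: N9, N2 and N1 from the azide, C3 and C6 from the alkene. The step as drawn is `COC(=O)[N:9]=[N+:2]=[N-:1].CCC[CH:6]=[CH2:3]>>CCC[C@@H:6]1[N:9](C(=O)OC)[N:2]=[N:1][CH2:3]1`. The step drawn here, read from left to right, is a 1,3-dipolar cycloaddition of an azide to an alkene.

Let us read the two reactants atom by atom. The azide `COC(=O)[N:9]=[N+:2]=[N-:1]` is a chain of three nitrogen atoms. N9 is bonded to the carbonyl carbon of the ester group, which also carries a methoxy group; N2 stands in the middle of the chain with a formal positive charge, and N1 is the free end with a formal negative charge. The alkene `CCC[CH:6]=[CH2:3]` has its double bond between C6 and C3. C6 carries the propyl chain, and C3 is the methylene end.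

In the product `CCC[C@@H:6]1[N:9](C(=O)OC)[N:2]=[N:1][CH2:3]1` the ring runs from C6 to N9, on to N2 and N1, then to C3 and back to C6. Every atom of both reactants is still there, so nothing leaves. N9 now has three neighbours: the carbonyl carbon, N2 and C6. C6 holds the propyl chain, N9 and C3, and C3 holds two hydrogens beside N1 and C6. Two bonds form, N9-C6 and N1-C3. N9-N2 drops to a single bond, and C6-C3 drops to a single bond.

With the atoms in place, we can walk the path. In what comes, the level is B3LYP-D3(BJ)/def2-SVP in the gas phase, the energies are given in electronic energy and a barrier is counted from the complex of the two partners, unless something else is named. Likewise, the bond orders are of Wiberg's kind, in the IAO basis. The path runs in one stage.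

Where does the transition state lie? The transition state comes at 44% of the stretch of the path in which the bonds change. How high does the energy stand there? The calculation gives a barrier of 17.5 kcal/mol in electronic energy above the complex of the two partners at B3LYP-D3(BJ)/def2-SVP in the gas phase. Beside it stands a barrier of 22.3 kcal/mol in electronic energy above the complex of the two partners at ωB97M-V/def2-TZVP//B3LYP-D3(BJ)/def2-SVP in the gas phase. How far have the bond changes come there? Judged by how far the bond changes have come at the transition state, 33% on average (under 40% early, over 60% late), the transition state is early; the per cent of the stretch says where it lies on the way, which is another measure.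

Now look at N9-C6 and N1-C3: 44% into the stretch of the path in which the bonds change, the electronic energy at B3LYP-D3(BJ)/def2-SVP in the gas phase stands at 17.5 kcal/mol above the complex of the two partners; N9-C6 is 2.21 Å long (bond order 0.27), N1-C3 is 2.15 Å long (0.36). Then look at N9-C6 and N1-C3 once more: 74% into that stretch the energy stands at 6.7 kcal/mol; N9-C6 is 1.93 Å long (bond order 0.63), N1-C3 is 1.74 Å long (0.79). From the point at 74% of that stretch the energy has 32.7 kcal/mol yet to fall to the minimum at the product end of the path. The step comes out with a -26.0 kcal/mol reaction energy in electronic energy between the minima at the two ends of the path at B3LYP-D3(BJ)/def2-SVP in the gas phase.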